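`Fc1cccc([C:3]#[N+:2][O-:7])c1.CCO[C:4]#[CH:6]`

Notes on this one. Two bonds have to be made, C3-C6 and O7-C4, and no two atoms come apart in `Fc1cccc([C:3]#[N+:2][O-:7])c1.CCO[C:4]#[CH:6]>>CCO[c:4]1[o:7][n:2][c:3](-c2cccc(F)c2)[cH:6]1`.

On the left stands `Fc1cccc([C:3]#[N+:2][O-:7])c1`: C3 carries the fluorophenyl group and is triply bonded to N2, N2 holds the formal plus charge, and O7 on N2 holds the formal minus charge. Its partner is `CCO[C:4]#[CH:6]`, with the ethoxy group on C4 and a hydrogen on C6, the two carbons joined by a triple bond. On the right stands `CCO[c:4]1[o:7][n:2][c:3](-c2cccc(F)c2)[cH:6]1`. That molecule holds a five-membered ring. Going round it: O7, N2, C3, C6, C4, then back to O7. So the ring closes with C3 joined to C6 and O7 joined to C4. The fluorophenyl group stays on C3, the ethoxy group stays on C4, and C6 keeps its hydrogen. The fluorine and the ethyl end of the ethoxy group take part in none of the drawn changes.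

The step drawn here, read from left to right, is a 1,3-dipolar cycloaddition of a nitrile oxide to an alkyne.

Heights and timing have to come from the calculation. What follows is electronic energy at B3LYP-D3(BJ)/def2-SVP in the gas phase, with each barrier counted from the complex of the two partners, wherever nothing else is named. Also, by bond order is meant the Wiberg bond order in the IAO basis.

Where does the transition state lie? The transition state lies at 16% of the stretch of the path in which the bonds change. The pairs to watch on the path are C3 with C6 and O7 with C4: 16% of the way along the stretch of the path in which the bonds change, the electronic energy at B3LYP-D3(BJ)/def2-SVP in the gas phase lies 14.3 kcal/mol above the complex of the two partners; C3-C6 measures 2.15 Å (bond order 0.29), O7-C4 measures 2.78 Å (0.12).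

How high is the barrier? Along the path the calculation finds a 14.3 kcal/mol barrier at B3LYP-D3(BJ)/def2-SVP in the gas phase, in electronic energy, above the complex of the two partners. Beside it stands an 18.2 kcal/mol barrier at ωB97M-V/def2-TZVP//B3LYP-D3(BJ)/def2-SVP in the gas phase, in electronic energy, above the complex of the two partners.

How far along are the two forming bonds at the transition state, going by bond order? The two forming bonds have made 17% of their change in bond order at the transition state, on average: by that measure (under 40% early, over 60% late) it is early; where it lies on the way, in per cent of the stretch, is another measure.

Do C3-C6 and O7-C4 change together or one after the other? Along the path O7-C4 lags behind C3-C6. In percentages, C3-C6 reaches half of its change at 31% of the stretch of the path in which the bonds change, and O7-C4 reaches half of its change at 66% of that stretch. The path has a single stage.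

Again the pairs C3 with C6 and O7 with C4: 98% of the way along the stretch of the path in which the bonds change, the electronic energy at B3LYP-D3(BJ)/def2-SVP in the gas phase lies 74.0 kcal/mol below the complex of the two partners; C3-C6 measures 1.45 Å (bond order 1.19), O7-C4 measures 1.47 Å (1.01). The point at 98% of that stretch is not the path's end: its energy stands 9.6 kcal/mol above the minimum at the product end of the path. For the whole step the calculation gives a -83.6 kcal/mol reaction energy at B3LYP-D3(BJ)/def2-SVP in the gas phase, in electronic energy, between the minima at the two ends of the path.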